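The step is drawn as `F[C:3]F.C[C:6](C)=[CH:2]C(=O)C(F)(F)F>>C[C:6]1(C)[C:3](F)(F)[C@@H:2]1C(=O)C(F)(F)F`. As drawn, from left to right, this step is an addition of a singlet carbene to an alkene (cyclopropanation). Two fluorine atoms sit on C3, the carbene carbon of difluorocarbene, and C3 has two bonds on the left side. The second molecule on the left is an open-chain ketone whose carbon-carbon double bond runs between C6 and C2. Two methyl groups sit on C6. A trifluoroacetyl group sits on C2, the carbonyl carbon of that group being bonded directly to C2, and C2 also carries one hydrogen. The two ends of the double bond differ in this way: C6 bears no hydrogen, and C2 bears one. The right side holds a single molecule, a cyclopropane, which is a three-membered ring. Its ring atoms are C3, C6 and C2. Two bonds form, and both end at C3: C3-C6 joins it to the carbon with the methyl groups, and C3-C2 joins it to the carbon with the trifluoroacetyl group. No bond breaks outright as drawn. C6-C2 drops to a single bond. On the right side C3 has four bonds. C2 is drawn as a stereocentre with one specified configuration, whereas C3 and C6 each bear a like pair of substituents. Each reaction energy is the difference between the separate, relaxed molecules of the two sides: what the product side has, less what the reactant side has; a single level serves throughout, B3LYP-D3(BJ)/def2-SVP in the gas phase, for geometries and harmonic frequencies too; in this class two molecules become one; 298.15 K, every species an ideal gas at 1 atm. This step's reaction energy is -51.1 kcal/mol in electronic energy and -33.9 kcal/mol in free energy: a correction of +17.2 kcal/mol. Two molecules end as one, so free motion has turned into vibration: the entropy term alone comes to +14.2 kcal/mol; the rest of the correction, +3.0 kcal/mol, is zero-point energy and thermal enthalpy. Whatever the class, over 22,021 computed steps in which two molecules become one, the largest with 28 non-hydrogen atoms, the median of the corrections is +18.1 kcal/mol and four in five fall between +16.1 kcal/mol and +19.7 kcal/mol; for a step whose class is not counted, that gives: electronic reaction energy plus 18.1 kcal/mol, margin 2.0 kcal/mol. The margin is too narrow for some kinds of joining, though, whose correction is only about 15 kcal/mol. Set apart as this class, 134 counted steps show a median correction of +16.7 kcal/mol, with +16.1 kcal/mol to +17.2 kcal/mol for four in five; this step's own correction lies at the upper end of that range. The reaction energy in free energy of a further step of this class is estimated by its electronic reaction energy plus 16.7 kcal/mol, the margin being 0.6 kcal/mol, as far as that range reaches from the median; what the margin covers is the correction's spread, not the error of a reaction energy. This step by the coarser rule: -33.0 kcal/mol, against -33.9 kcal/mol from the calculation, a gap of 0.9 kcal/mol, inside that rule's margin of 2.0 kcal/mol. With the class's median instead, -51.1 kcal/mol plus 16.7 kcal/mol makes -34.4 kcal/mol, 0.5 kcal/mol away from the computed -33.9 kcal/mol, inside the class's margin of 0.6 kcal/mol; of the two the class's rule lands nearer.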